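A: Here is the step as drawn: `N[O:6]/[CH:9]=[C:2](/N)[C:8](N)=O>>N[O:6][C:8](N)=O.N[C:2]#[CH:9]`.

B: Which bonds have to change?

A: C8-O6 forms and C8-C2 breaks, so the carbonyl carbon C8 passes from C2 to O6. C9-O6 breaks in the same step. C2-C9 is drawn as a double bond in the reactant and as a triple bond in the product. The amino group on O6, the amino group on C2 and the amide nitrogen on C8 all stay where they are. One molecule goes in, and the two that come out are `NOC(N)=O` and `C#CN`.

B: And the saddle point?

A: There the reacting atoms form a ring of four atoms. The saddle point and the minima on both sides were optimised at B3LYP-D3(BJ)/def2-SVP. Every other level here is a single point on those geometries.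

B: Then what is open? How high is the barrier, and how far does that number differ from level to level? What happens to the reaction energy across the same levels?

A: For the energies, the level is B3LYP-D3(BJ)/def2-SVP in the gas phase and the energies are given in electronic energy, unless something else is named; a barrier is counted from the minimum at the reactant end of the path.

B: Begin with the shifts. Which level comes next?

A: Take B3LYP/def2-SVP, with the same basis set. Going from B3LYP-D3(BJ)/def2-SVP to B3LYP/def2-SVP//B3LYP-D3(BJ)/def2-SVP, in electronic energy in the gas phase, moves the barrier, counted from the minimum at the reactant end of the path, by 0.2 kcal/mol, which counts as about the same.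

B: And ωB97M-V/def2-TZVP, with another functional and another basis set?

A: Going from B3LYP-D3(BJ)/def2-SVP to ωB97M-V/def2-TZVP//B3LYP-D3(BJ)/def2-SVP, in electronic energy in the gas phase, lowers the barrier, counted from the minimum at the reactant end of the path, by 1.2 kcal/mol.

B: Now the barriers themselves, in that order of levels.

A: The barrier in electronic energy above the minimum at the reactant end of the path in the gas phase, always with the saddle point and the minima on both sides as optimised at B3LYP-D3(BJ)/def2-SVP, comes to 88.3 kcal/mol at B3LYP-D3(BJ)/def2-SVP, 88.6 kcal/mol at B3LYP/def2-SVP and 87.1 kcal/mol at ωB97M-V/def2-TZVP.

B: And the reaction energies, for the step from the one molecule to the two?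

A: The calculation gives a 24.6 kcal/mol reaction energy in electronic energy between the minima at the two ends of the path at B3LYP-D3(BJ)/def2-SVP in the gas phase. Next stands a 21.9 kcal/mol reaction energy in electronic energy between the minima at the two ends of the path at B3LYP/def2-SVP//B3LYP-D3(BJ)/def2-SVP in the gas phase. Last comes a 20.8 kcal/mol reaction energy in electronic energy between the minima at the two ends of the path at ωB97M-V/def2-TZVP//B3LYP-D3(BJ)/def2-SVP in the gas phase.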